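The groups on and next to the reacting atoms can be read straight from the drawn reaction, `Cl[C:4](COC/[CH:5]=[CH:6]/[CH:1]=[CH2:8])=[CH2:7]>>Cl[C@@:4]12COC[C@@H:5]1[CH:6]=[CH:1][CH2:8][CH2:7]2`. The step drawn here, read from left to right, is an intramolecular Diels-Alder reaction. In the reactant, the four-carbon diene runs C5, C6, C1, C8, with double bonds at C6-C5 and C8-C1 and a single bond at C1-C6. C8 is a methylene end, and C6 and C1 each bear one hydrogen. C5 bears one hydrogen and a methylene group, and the double bond C6-C5 is drawn trans. That methylene group is bonded to an ether oxygen, and a second methylene group joins the oxygen to C4. The chain between C5 and C4 therefore has three atoms: carbon, oxygen, carbon. C4 bears chlorine as well as this chain, and its double bond runs to C7, a methylene end with no other group on it. Chlorine thus stands directly on a reacting atom.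

Two bonds form: C8-C7 joins the two methylene ends, and C5-C4 joins the two carbons that carry the chain. C6-C5 drops to a single bond, as do C8-C1 and C7-C4, while C1-C6 rises to a double bond. New in the product is a six-membered carbocycle of C4, C5, C6, C1, C8 and C7, fused at C5-C4 to a new five-membered ring that contains the oxygen. C4 now bears chlorine, the chain, C5 and C7; C5 bears hydrogen, the chain, C4 and C6; C7 and C8 are ring methylene groups. On geometries from B3LYP-D3(BJ)/def2-SVP throughout: electronic energies in the gas phase, with barriers from the reactant at its lowest located minimum. This step's barrier is 20.2 kcal/mol at B3LYP-D3(BJ)/def2-SVP and 23.0 kcal/mol at B3LYP-D3(BJ)/def2-TZVP: it moves by +2.8 kcal/mol. The class's own record, 329 steps computed alike: a median move of +2.9 kcal/mol, eight of ten from +1.6 kcal/mol to +4.2 kcal/mol: this step lies inside that span. In eight of ten or more of these steps the class's median, added to the barrier at B3LYP-D3(BJ)/def2-SVP, gave the barrier at B3LYP-D3(BJ)/def2-TZVP to within 1.3 kcal/mol: on a next step of the class computed alike allow for that much. On this step itself 20.2 kcal/mol with the median added gives 23.1 kcal/mol, 0.1 kcal/mol from the 23.0 kcal/mol at B3LYP-D3(BJ)/def2-TZVP: within that allowance.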